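The question is which bonds change in the step `C[C:5](N)([C:2]#N)[C:9](N)=[O:7]>>C/[C:5](N)=[C:9](/N)[O:7][C:2]#N`, and what barrier this step carries. C5 is a saturated carbon with four different groups on it: a methyl group, an amino group, the cyano group whose carbon is C2, and the primary amide group whose carbon is C9. C2 has a triple bond to the nitrile nitrogen and a single bond to C5, and it bears nothing else. C9 is the carbonyl carbon of the amide, with a double bond to O7 and single bonds to its amino group and to C5. O7 is bonded to C9 alone. In the reactant O7 and C2 are unbonded, and C5 and C9 stand between them. Reactant and product are neutral isomers: the step has one molecule on each side, and no atom is gained or lost. Steps of two public data sets, computed anew, with the same pattern of forming, breaking and order-changing bonds between the same elements make up its class. The cyano group passes from carbon to oxygen: C5-C2 breaks and C2-O7 forms. C5-C9 rises to a double bond, and C9-O7 drops to a single bond. The triple bond at C2 stands on both sides of the arrow. At the saddle point the reacting atoms C2, C5, C9 and O7 form a ring of four atoms. No hydrogen changes its place, and the methyl group and both amino groups stay on the carbons that bear them in the reactant. New in the product is a carbon-carbon double bond between C5, which bears the methyl and an amino group, and C9, which bears an amino group and O7; O7 now bears the cyano group. Barriers from the minimum at the reactant end of the path, in electronic energy, in the gas phase, on geometries optimised at B3LYP-D3(BJ)/def2-SVP. 0.0 kcal/mol: by so much this step's barrier moves from M06-2X/def2-TZVP, 82.8 kcal/mol, to ωB97M-V/def2-TZVP, 82.8 kcal/mol. Of its class 241 steps are computed alike: for them that move has a median of -0.4 kcal/mol, and eight of ten lie between -1.3 kcal/mol and +0.7 kcal/mol: this step lies inside that span. A small median move, -0.4 kcal/mol: what counts on a next step of this class computed alike is the allowance, 1.1 kcal/mol around the barrier at M06-2X/def2-TZVP with the median added: it held in eight of ten or more of these steps. For this step too the sum came within the allowance: 82.4 kcal/mol, 0.4 kcal/mol from its barrier at ωB97M-V/def2-TZVP; with nothing added the two barriers lie 0.0 kcal/mol apart; this step is itself among the 241 steps counted.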